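Faced with `[H]/N=[C:9](\[CH:3]=[C:2](\C)C=C)[CH3:5]>>C=C[C:2](C)([CH:3]=[C:9]=N)[CH3:5]`, the forecaster thought first of a methyl group shifting across a conjugated framework. As drawn, C9 carries the nitrogen by a double bond and also the methyl carbon C5, while C3 links C9 to C2, which bears a methyl group and a vinyl group. C5-C9 breaks and C5-C2 forms, so only one bond breaks and only one forms. C9-C3 rises to a double bond, C2-C3 drops to a single bond, and C9 becomes the central carbon of a ketenimine. C2 ends as a quaternary carbon with two methyl groups and a vinyl group.

The forecaster reasoned that a thermal shift of this kind would be electronically unfavourable in its geometrically easy suprafacial form. It argued that the alternative would demand inversion at a methyl carbon, at severe cost. The forecaster pictured the migrating carbon held over the three-atom framework in a half-bonded arrangement, with radical character on the allylic fragment and on the methyl. It concluded that such an arrangement would be very hard to reach. It thought the imine nitrogen would help only a little by holding some odd-electron density. The forecaster reasoned that the ketenimine would be a less stable arrangement of these atoms than the conjugated starting material. It expected the vinyl group to be pulled out of conjugation in the product. The transition state should therefore resemble the product. The forecaster concluded that the transition state would be late, with the forming C5-C2 somewhat shorter than the breaking C5-C9.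

Unless something else is named, an energy here is an electronic energy at ωB97M-V/def2-TZVP on geometries from B3LYP-D3(BJ)/def2-SVP in the gas phase, and a barrier is counted from the minimum at the reactant end of the path. In the calculation, the path has a single stage. The step carries a reaction energy in electronic energy between the minima at the two ends of the path at ωB97M-V/def2-TZVP//B3LYP-D3(BJ)/def2-SVP in the gas phase that comes to 8.6 kcal/mol. The climb from the reactant is a 99.7 kcal/mol barrier in electronic energy above the minimum at the reactant end of the path at ωB97M-V/def2-TZVP//B3LYP-D3(BJ)/def2-SVP in the gas phase. The blind forecast of 58.0 kcal/mol for the barrier in electronic energy above the minimum at the reactant end of the path at ωB97M-V/def2-TZVP//B3LYP-D3(BJ)/def2-SVP in the gas phase came out 41.7 kcal/mol too low.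

Now the geometry of the two bonds at C5. The reactant has a C5-C9 distance of 1.51 Å at the reactant end of the path, and the optimised transition state has a C5-C9 distance of 2.10 Å at the transition state. The forecast of 2.20 Å for C5-C9 came out 0.10 Å too long, which counts as a hit. The product has a C5-C2 distance of 1.54 Å at the product end of the path, and the transition state has a C5-C2 distance of 2.35 Å at the transition state. The forecast of 2.05 Å for C5-C2 came out 0.30 Å too short. Setting the two side by side, C5-C2 at the transition state, 2.35 Å, is longer than C5-C9, 2.10 Å.

How far have the electrons reorganised at this point? Charges are IAO charges and bond orders are Wiberg bond orders in the IAO basis, at B3LYP-D3(BJ)/def2-SVP. The two bonds at C5 carry a C5-C2 bond order of 0.34 at the transition state and a C5-C9 bond order of 0.45. Within the framework, the computed structure has a C9-C3 bond order of 1.52 and a C2-C3 bond order of 1.25. The migrating carbon has -0.40 e on C5 at the reactant end of the path and then -0.48 e on C5 at the transition state. Its old partner has 0.18 e on C9 at the reactant end of the path and then 0.21 e on C9 at the transition state, and its new partner has 0.03 e on C2 at the reactant end of the path and then 0.14 e on C2 at the transition state. Measured against the two ends of the path, C5-C2 stands at 35% of its change in bond order, and C5-C9 stands at 56% of its change in bond order. On average the two forming and breaking bonds stand at 45% of their change in bond order. As for the position of the saddle point along the path, the blind forecast that the transition state would be late does not hold: the transition state is central.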